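Which bonds are made and lost, and between which named atoms, in the step `C[C:8]1=[C:2](c2ccc(Br)cc2)[CH2:10][CH:1]=[CH:9][CH2:3]1>>C[c:8]1[c:2](-c2ccc(Br)cc2)[cH:10][cH:1][cH:9][cH:3]1.[H][H]`?

As drawn, from left to right, this step is a loss of dihydrogen from a cyclohexa-1,4-diene to an arene.

The reacting carbons are C10 and C3, the two methylene members of the six-membered ring of `C[C:8]1=[C:2](c2ccc(Br)cc2)[CH2:10][CH:1]=[CH:9][CH2:3]1`, and each carries two hydrogens. C10 stands next to C1 and next to C2, which bears a para-bromophenyl group. C3 stands next to C9 and next to C8, which bears a methyl group. Two molecules stand on the product side. One is `C[c:8]1[cH:3][cH:9][cH:1][cH:10][c:2]1-c1ccc(Br)cc1`, a biaryl with the methyl group and the para-bromophenyl group on adjacent ring carbons. The other is `[H][H]`, dihydrogen. The one new bond is H10-H3, which joins a hydrogen from C10 to a hydrogen from C3. Two bonds break: H10-C10 and C3-H3. C10 and C3 each end with one hydrogen. In the reactant, C10-C2, C10-C1, C8-C3 and C3-C9 are drawn single, and C2-C8 and C9-C1 are drawn double. All six are ring bonds of the arene on the product side.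

One set of geometries, optimised at B3LYP-D3(BJ)/def2-SVP, serves both levels; reaction energies are differences between the separate, relaxed molecules of the two sides; the comparison is of electronic energies in the gas phase. From B3LYP-D3(BJ)/def2-SVP to B3LYP-D3(BJ)/def2-TZVP this step's reaction energy goes from -1.2 kcal/mol to -3.0 kcal/mol, a shift of -1.8 kcal/mol. Over 117 counted steps of this class, the same change of level shifts the reaction energy by -1.9 kcal/mol in the median, by -2.1 kcal/mol to -1.6 kcal/mol in eight of ten; this step is among those counted and lies inside that span. Given a further step of the class, the class's rule gives its reaction energy at B3LYP-D3(BJ)/def2-TZVP as the one at B3LYP-D3(BJ)/def2-SVP less 1.9 kcal/mol, allowing 0.3 kcal/mol (how far the span above reaches from its median); what the margin covers is the shift's spread among the counted steps, not the error of either level. For this step the rule yields -1.2 kcal/mol less 1.9 kcal/mol, that is -3.1 kcal/mol, where B3LYP-D3(BJ)/def2-TZVP gives -3.0 kcal/mol; 0.1 kcal/mol apart, inside the margin.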